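`C[C:2]1=[CH:4][C@@H:9]2[C:5](=O)[O:7][C@H:3]1[CH:8]=[C:1]2c1cccs1>>C[c:2]1[cH:4][cH:9][c:1](-c2cccs2)[cH:8][cH:3]1.O=[C:5]=[O:7]`

`CC(C)(C)[C:1]1=[CH:8][C@H:3]2[C:2](C)=[CH:4][C@@H:9]1[C:5](=O)[O:7]2>>CC(C)(C)[c:1]1[cH:9][cH:4][c:2](C)[cH:3][cH:8]1.O=[C:5]=[O:7]`

One class holds both reactions shown: taken from left to right as drawn, either one is a retro-Diels-Alder loss of carbon dioxide from the bicyclic adduct of a 2-pyrone and an alkyne.

The 2-thienyl member and the tert-butyl member share one frame on the left-hand side: a six-membered carbon ring with two double bonds, spanned across two opposite ring carbons by a lactone bridge of one carbonyl carbon and one oxygen. C9 and C3 are the bridgeheads; C5, the carbonyl carbon, is bonded to C9, and O7 to C3. C2, bearing a methyl group, is double-bonded to C4, and C1 is double-bonded to C8. The right-hand side of each reaction holds two molecules: carbon dioxide, made of C5 and O7 with the carbonyl oxygen, and a benzene ring of C1, C8, C3, C2, C4 and C9. Two bonds break, C9-C5 and C3-O7, and no bond joins a pair of atoms that were unbonded on the left. O7-C5 rises to a double bond. C9-C4, C9-C1, C2-C3 and C3-C8, drawn single on the left, gain double-bond character in the benzene ring, where C4-C2 and C1-C8, drawn double on the left, are ring bonds as well. The changed group is the one on C1: 2-thienyl in the 2-thienyl member, tert-butyl in the tert-butyl member. On the left it stands on a doubly bonded carbon, C1, next to the bridgehead C9, whose bond to C5 breaks. On the right it stands on the benzene ring at C1, between C9 and C8 and opposite C2.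

The reaction energies compared are electronic ones, for the gas phase; both reaction energies are defined alike: the difference between the separate, relaxed molecules of the two sides, with the left-hand side subtracted; reaction energies are ranked with their signs, the more negative being the lower, and not ranked at 1.0 kcal/mol or less apart; reactants and products keep the structures optimised at B3LYP-D3(BJ)/def2-SVP, at whichever level their energy is computed.

For the reaction energy at B3LYP/def2-SVP the calculation returns -49.7 kcal/mol for the 2-thienyl member and -48.2 kcal/mol for the tert-butyl member: the 2-thienyl member is lower in reaction energy by 1.5 kcal/mol.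

At B3LYP-D3(BJ)/def2-SVP the 2-thienyl member shows a reaction energy of -44.1 kcal/mol, the tert-butyl member one of -42.2 kcal/mol: the 2-thienyl member is lower in reaction energy by 1.9 kcal/mol.

The tert-butyl member's reaction energy less the 2-thienyl member's equals the energy of an exchange on paper, in which the tert-butyl member's reaction runs forwards and the 2-thienyl member's backwards.

Putting B3LYP-D3(BJ)/def2-SVP in place of B3LYP/def2-SVP shifts the 2-thienyl member's reaction energy by +5.6 kcal/mol and the tert-butyl member's by +6.0 kcal/mol; the difference between the two changes by 0.4 kcal/mol, from +1.5 kcal/mol to +1.9 kcal/mol.

Within the class (329 counted pairs from 247 reactions), this change of level shifts a reaction energy by 5.8 kcal/mol and the difference within a pair by 0.2 kcal/mol, median sizes; in eight pairs out of ten the difference changes by at most 0.4 kcal/mol; of 251 pairs with a lower member at B3LYP/def2-SVP, that member is still the lower at B3LYP-D3(BJ)/def2-SVP in 239, the other one in none, and the call is too close in 12; this pair was itself counted for the class.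

Looking ahead to the next pair of this class, carry the difference at B3LYP/def2-SVP over unchanged; eight times out of ten the difference at B3LYP-D3(BJ)/def2-SVP lies within 0.4 kcal/mol of that; the lower member stays the lower in 239 of 251 pairs that can be ranked; for a single reaction energy the median shift is 5.8 kcal/mol: at least twice a difference's 0.2 kcal/mol; the counts compare one setting with the other and give no verdict on either level.

This pair's own difference changes by 0.4 kcal/mol between the two settings, within the rule's 0.4 kcal/mol; the ranking is the same both times: the 2-thienyl member lies lower at B3LYP/def2-SVP and at B3LYP-D3(BJ)/def2-SVP.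

How often such an estimate holds was counted on some computed cases of the class; for further cases it may hold less often.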